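`C[CH:7]=[O:8].C[CH2:3][CH2:5]N`

Let us put the bonds on the board. Two new bonds are needed: C7-H5 forms and O8-H3 forms. Two old ones go: H5-C5 breaks and H3-C3 breaks. The whole reaction is `C[CH:7]=[O:8].C[CH2:3][CH2:5]N>>C/[CH:3]=[CH:5]\N.C[CH2:7][OH:8]`.

The partners are the aldehyde `C[CH:7]=[O:8]` and the amine `C[CH2:3][CH2:5]N`. In the amine, C5 is the carbon that bears the amino group and H5, and its neighbour C3 bears H3. In the aldehyde, C7 is the carbonyl carbon and O8 its oxygen. So two hydrogens on adjacent carbons pass over to the two ends of the carbonyl group. What remains of the amine is `C/[CH:3]=[CH:5]\N`, where C5-C3 rises to a double bond. The aldehyde ends as `C[CH2:7][OH:8]`, where C7-O8 drops to a single bond. If we count round the reacting atoms, C7, H5, C5, C3, H3 and O8, we have a ring of six atoms at the transition state.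

Now the questions. Where on the path does the transition state lie? How do the two hydrogen transfers stand relative to each other there? Does the path run in one go, or is there a halt on the way? And how high is the climb?

Two conventions, then we walk. For the bonds, by bond order is meant the Wiberg bond order in the IAO basis. For the energies, the level is B3LYP-D3(BJ)/def2-SVP in the gas phase and the energies are given in electronic energy, unless something else is named; a barrier is counted from the complex of the two partners.

We begin at the reactant end and look at the four bonds to hydrogen, where the two hydrogens sit between their old and their new partners. The calculation gives that at 3% of the stretch of the path in which the bonds change the electronic energy at B3LYP-D3(BJ)/def2-SVP in the gas phase is 14.3 kcal/mol above the complex of the two partners, with C7-H5 at 1.88 Å (bond order 0.06), O8-H3 at 1.85 Å (0.04), H5-C5 at 1.11 Å (0.89), H3-C3 at 1.10 Å (0.90).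

Next we go to the top and ask where it is. According to the calculation, the transition state lies at 57% of the stretch of the path in which the bonds change, and judged by how far the bond changes have come, the transition state is central.

What do we look at there? The pair of bonds on H5 against the pair on H3. The calculation finds that at the transition state, C7-H5 is further along than O8-H3, and that at the transition state, H5-C5 is further along than H3-C3.

As for a halt on the way, the calculation says that the path runs in one stage.

Now we step past the top, toward the products, and look at the same four bonds again, with an eye on where H3 sits between C3 and O8. The calculation gives that at 74% of the stretch of the path in which the bonds change the electronic energy at B3LYP-D3(BJ)/def2-SVP in the gas phase is 28.2 kcal/mol above the complex of the two partners, with C7-H5 at 1.12 Å (bond order 0.83), O8-H3 at 1.05 Å (0.66), H5-C5 at 1.73 Å (0.11), H3-C3 at 1.56 Å (0.22).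

That leaves the height. For the climb the calculation gives a barrier of 39.0 kcal/mol in electronic energy above the complex of the two partners at B3LYP-D3(BJ)/def2-SVP in the gas phase. On the same geometries, the second calculation gives a barrier of 46.8 kcal/mol in electronic energy above the complex of the two partners at ωB97M-V/def2-TZVP//B3LYP-D3(BJ)/def2-SVP in the gas phase.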